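Student: In the breakdown of `CCC[Se@](C)=O` into `C=CC` and `C[Se]O`, what happens to the bonds along the way, and how high is the hill?

Tutor: Start with the ring of atoms in which everything takes place. Write the reaction with labels, `C[CH2:8][CH2:1][Se@:5](C)=[O:7]>>C[CH:8]=[CH2:1].C[Se:5][OH:7]`, and trace it with a finger: C1 is bonded to Se5, Se5 carries O7, C1 is bonded to C8, and C8 holds H8. Let O7 reach H8 and the circle is closed. It has five members: C1, Se5, O7, H8 and C8. The two methyl groups, one on selenium and one on C8, stand outside this ring and keep all their bonds.

Now list what has to happen, reading only the drawn structures. H8-O7 forms. H8-C8 breaks. C1-Se5 breaks. C8-C1 rises to a double bond, which gives the alkene, while Se5-O7 drops to a single bond and selenium leaves with its methyl group and the new hydroxyl group.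

That leaves three open questions. Where on the path does the transition state lie? Does the hydrogen let go of carbon as it takes hold of oxygen, or does one of these happen on its own? And how high is the barrier?

Two conventions come in, and then we walk. On the energies: unless something else is named, an energy here is an electronic energy at B3LYP-D3(BJ)/def2-SVP in the gas phase, and a barrier is counted from the minimum at the reactant end of the path. On the bonds: bond orders are Wiberg bond orders in the IAO basis.

We begin at the reactant end of the stretch. Look at the distance between H8 and O7 across the ring, and at the two bonds that are still drawn as bonds in the reactant. The calculation gives a clear view of the molecule there: 1% into the stretch of the path in which the bonds change, the electronic energy at B3LYP-D3(BJ)/def2-SVP in the gas phase stands at 3.8 kcal/mol above the minimum at the reactant end of the path; H8-O7 is 1.99 Å long (bond order 0.05), H8-C8 is 1.11 Å long (0.88), C1-Se5 is 2.11 Å long (0.80).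

Next, keep your eye on the hydrogen. It has two partners in the ring, a carbon on one side and an oxygen on the other, and its two distances tell you whom it belongs to. Watch the selenium end of the ring as well, and note the energy. At the top of the path the calculation places the atoms as follows: 49% into that stretch the energy stands at 18.7 kcal/mol; H8-O7 is 1.31 Å long (bond order 0.39), H8-C8 is 1.31 Å long (0.50), C1-Se5 is 2.49 Å long (0.46).

Is this point the transition state itself? According to the calculation, the transition state lies at 49% of the stretch of the path in which the bonds change.

Now to the second question, the hand-over of the hydrogen. It concerns the two bonds that share H8. The calculation finds that along the path H8-C8 and H8-O7 change together.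

Student: And the height of the hill?

Tutor: The path we have just walked yields a barrier of 18.7 kcal/mol in electronic energy above the minimum at the reactant end of the path at B3LYP-D3(BJ)/def2-SVP in the gas phase. A second energy evaluation on the same geometries yields a barrier of 25.6 kcal/mol in electronic energy above the minimum at the reactant end of the path at M06-2X/def2-TZVP//B3LYP-D3(BJ)/def2-SVP in the gas phase.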